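`Fc1ccc([C:1]2([C:2](=[O:3])[N-:4][Br:8])CCC2)cc1`

C1 is a quaternary carbon: it bears an aryl ring with a fluorine substituent and the carbonyl carbon C2, which in turn carries O3 and N4. N4 has the formal negative charge and the bromine Br8. The saturated ring of the reactant has four members. The step as drawn is `Fc1ccc([C:1]2([C:2](=[O:3])[N-:4][Br:8])CCC2)cc1>>Fc1ccc([C:1]2([N:4]=[C:2]=[O:3])CCC2)cc1.[Br-:8]`. As drawn, from left to right, this step is a Hofmann rearrangement of an N-haloamide anion to an isocyanate and a halide ion. Reading the two sides against each other, C1-N4 forms, C1-C2 breaks and N4-Br8 breaks, and bromine departs as the anion. The ring and the aryl group stay on C1. C2 remains bonded to O3 and N4, and C2-N4 rises to a double bond. How high is the saddle point that joins these two ends? And does "the barrier" remain one number when the energy method or the surrounding medium is changed?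

For the numbers that come next, unless the sentence names something else, read every energy as electronic energy at ωB97M-V/def2-TZVP on geometries from B3LYP-D3(BJ)/ma-def2-SVP (with p functions on hydrogen) in a conductor-like polarizable continuum model of water and every barrier as measured from the reactant at its lowest located minimum; the geometries were optimised in that medium too. The calculation finds an 18.9 kcal/mol barrier in electronic energy above the reactant at its lowest located minimum at ωB97M-V/def2-TZVP//B3LYP-D3(BJ)/ma-def2-SVP (with p functions on hydrogen) in a conductor-like polarizable continuum model of water. The next question concerns the energy method alone, with the structures held in place. Keeping the structures of the saddle point and of the minima on both sides as B3LYP-D3(BJ)/ma-def2-SVP (with p functions on hydrogen) gave them, the barrier in electronic energy above the reactant at its lowest located minimum in a conductor-like polarizable continuum model of water is 13.3 kcal/mol at B3LYP-D3(BJ)/ma-def2-SVP (with p functions on hydrogen), 12.1 kcal/mol at B3LYP-D3(BJ)/def2-TZVP, 16.1 kcal/mol at PBE0-D3(BJ)/def2-TZVP, 18.4 kcal/mol at ωB97X-D/def2-TZVP and 18.9 kcal/mol at ωB97M-V/def2-TZVP.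

The medium comes next, with the gas phase as the reference point for three continuum models. The barrier, counted from the reactant at its lowest located minimum, falls by 3.2 kcal/mol on the way from the gas phase into a conductor-like polarizable continuum model of dichloromethane, at B3LYP-D3(BJ)/ma-def2-SVP (with p functions on hydrogen), both on the geometries optimised in a conductor-like polarizable continuum model of water, in electronic energy. With the second continuum model, the barrier, counted from the reactant at its lowest located minimum, falls by 3.8 kcal/mol on the way from the gas phase into a conductor-like polarizable continuum model of acetonitrile, at B3LYP-D3(BJ)/ma-def2-SVP (with p functions on hydrogen), both on the geometries optimised in a conductor-like polarizable continuum model of water, in electronic energy. The third model is the one used for the geometries: the barrier, counted from the reactant at its lowest located minimum, falls by 3.9 kcal/mol on the way from the gas phase into a conductor-like polarizable continuum model of water, at B3LYP-D3(BJ)/ma-def2-SVP (with p functions on hydrogen), both on the geometries optimised in a conductor-like polarizable continuum model of water, in electronic energy.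

What remains is where the step leads, namely to the isocyanate `O=C=NC1(c2ccc(F)cc2)CCC1` and the bromide ion `[Br-]`. The step has a reaction energy that comes to -41.1 kcal/mol in electronic energy between the minima at the two ends of the path at ωB97M-V/def2-TZVP//B3LYP-D3(BJ)/ma-def2-SVP (with p functions on hydrogen) in a conductor-like polarizable continuum model of water. The path shows a reaction energy that comes to -43.4 kcal/mol in electronic energy between the minima at the two ends of the path at B3LYP-D3(BJ)/ma-def2-SVP (with p functions on hydrogen) in a conductor-like polarizable continuum model of water.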